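Which bonds have to be made and broken to get from left to right in `N#CC[C@@H:3]1[CH:5]=[CH:9][CH2:6][S:7]1(=O)=O>>N#CC/[CH:3]=[CH:5]/[CH:9]=[CH2:6].O=[S:7]=O`?

Start with the bonds, then. Two have to break, C3-S7 and C6-S7, and both end at the sulfur atom S7. As drawn, from left to right, this step is a cheletropic loss of sulfur dioxide from a 3-sulfolene to a diene.

Now read the left side slowly. The reactant, `N#CC[C@@H:3]1[CH:5]=[CH:9][CH2:6][S:7]1(=O)=O`, is a five-membered ring made of S7, C3, C5, C9 and C6. S7 carries two oxygen atoms, each by a double bond, and its other two bonds go to the ring carbons C3 and C6. C5 and C9 share the one carbon-carbon double bond of the ring, and each of them bears one hydrogen. C3 bears one hydrogen and a cyanomethyl group, a methylene carbon that holds the cyano group, and C3 is a stereocentre as drawn. C6 is a ring methylene with two hydrogens. The substituent therefore stands on one of the two carbons bonded to sulfur, and the other carries hydrogens alone. The cyano group and its methylene carbon stand outside the bonds that change.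

On the right side there are two molecules. Between atoms that are unbonded on the left, no bond forms anywhere. S7 leaves the ring with its two oxygen atoms as sulfur dioxide, `O=S=O`, and the four carbons C3, C5, C9 and C6 stay linked as an open chain, `[CH2:6]=[CH:9]/[CH:5]=[CH:3]/CC#N`. In that chain C3-C5 rises to a double bond, C9-C6 rises to a double bond, and C5-C9 drops to a single bond. C3 now bears its hydrogen and the cyanomethyl group on a double bond drawn trans, with the stereocentre gone, and C6 is a terminal methylene.

B3LYP-D3(BJ)/def2-SVP for energies, geometries and harmonic frequencies alike, an ideal gas at 298.15 K and 1 atm; in this class one molecule passes through the saddle point, and barriers count from the reactant at its lowest located minimum. From electronic to Gibbs free energy a barrier adds three changes: zero-point energy, thermal enthalpy, and entropy times minus the temperature. This reaction's barrier: 21.1 kcal/mol in electronic energy, 17.5 kcal/mol in free energy; the correction is -3.6 kcal/mol. By itself the entropy term is -2.2 kcal/mol: on one molecule's way to the saddle point, translation and nearly all rotation stay as they were. 488 reactions counted for the class: a median correction of -2.6 kcal/mol, four in five between -3.3 kcal/mol and -1.8 kcal/mol; here it lies under that range. Taking 2.6 kcal/mol off the electronic barrier of each of these reactions gave the one in free energy to within 0.8 kcal/mol in at least four cases in five: the margin to keep. For this reaction the median correction gives 18.5 kcal/mol, the computed barrier 17.5 kcal/mol: a gap of 1.0 kcal/mol, outside the margin. B3LYP-D3(BJ)/def2-SVP puts this step's electronic barrier too low: on the same geometries ωB97M-V/def2-TZVP gives 34.2 kcal/mol.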